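`O=[C:5]1[CH:3]=[C:8](Cl)[C@@H:2]1F>>O=[C:5]=[CH:3]/[C:8](Cl)=[CH:2]\F`

`CC(C)(C)[C@@H:2]1[C:5](=O)[CH:3]=[C:8]1Cl>>CC(C)(C)/[CH:2]=[C:8](/Cl)[CH:3]=[C:5]=O`

As drawn, from left to right, either reaction is an electrocyclic ring opening of a cyclobutenone to a vinylketene.

The two structures differ in one group: the fluoro group of the fluoro member is a tert-butyl group in the tert-butyl member. Each reactant is a four-membered carbon ring with a ketone, one ring double bond and a chlorine substituent. In both reactants C5 is the carbonyl carbon, and C3, which bears one hydrogen, is joined to it. C3 forms the ring double bond with C8, which carries the chlorine. C2 is the saturated ring carbon between C8 and C5, and it bears one hydrogen and the varied group. The bond changes are the same for the two members. C5-C2 breaks, and this is the one bond that is lost. C5-C3 rises to a double bond, C8-C2 rises to a double bond, and C3-C8 drops to a single bond. The varied group therefore stands directly on an atom that loses a bond. Each product is an open chain, a vinylketene: oxygen, C5 and C3 make up the ketene unit, and C3-C8 links it to the alkene C8-C2. In that alkene C8 retains the chlorine, and C2 retains its hydrogen and the varied group.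

The kind of energy and the level stay the same throughout: electronic energy, at B3LYP-D3(BJ)/def2-SVP; at 1.0 kcal/mol or less a gap counts as too close to call; no structure is optimised anew in the solvent model: the geometries are the gas-phase ones; either member's barrier starts from the reactant at its lowest located minimum.

In the gas phase one finds a barrier of 31.0 kcal/mol for the fluoro member and of 28.5 kcal/mol for the tert-butyl member; the tert-butyl member's is the lower by 2.5 kcal/mol.

For the fluoro member the barrier in a conductor-like polarizable continuum model of toluene is 32.0 kcal/mol, for the tert-butyl member it is 29.2 kcal/mol; between the two lies a gap of 2.8 kcal/mol, the tert-butyl member being the lower.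

The change from the gas phase to the conductor-like model of toluene moves the fluoro member's barrier by +1.0 kcal/mol and the tert-butyl member's by +0.7 kcal/mol: the gap (the tert-butyl member's barrier less the fluoro member's) goes from -2.5 kcal/mol to -2.8 kcal/mol and so moves by 0.3 kcal/mol.

Across 350 counted pairs of 307 reactions in this class, by size, the median move is 0.8 kcal/mol for a barrier and 0.2 kcal/mol for a gap, and eight gaps of ten move by 0.4 kcal/mol or less; counted over the 237 pairs whose gap is called in the gas phase: the same order in the conductor-like model of toluene in 224, the other order in none, too close to call in 13; this pair is one of those counted.

If a further pair of this class is in question, the gap in the gas phase stands for the gap in the conductor-like model of toluene, give or take 0.4 kcal/mol in eight cases of ten; against a gap's 0.2 kcal/mol, a barrier's own median move is 0.8 kcal/mol: twice as much or more; these numbers are on the change of medium alone, not on how true the continuum model is.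

With 0.3 kcal/mol, the move of this pair's gap lies within the 0.4 kcal/mol that eight of ten keep; the tert-butyl member has the lower barrier in the gas phase and in the conductor-like model of toluene alike: the order holds.

How often such an estimate holds was counted on some computed cases of the class; for further cases it may hold less often.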